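Reacting atoms as drawn in `CC(C)O[CH2:2][C:1](=O)[CH:9]=[N+:7]=[N-:3]>>CC(C)O[CH2:2][CH:9]=[C:1]=O.[N:7]#[N:3]`: C2 is a methylene carbon bearing the oxygen of the isopropyl ether, C1 is the ketone carbon bonded to C2 and C9, and C9 carries one hydrogen and the diazo group. The step drawn here, read from left to right, is a Wolff rearrangement.

The reactant, `CC(C)O[CH2:2][C:1](=O)[CH:9]=[N+:7]=[N-:3]`, is an alpha-diazo ketone. Its diazo unit is the chain C9, N7, N3, with a formal plus charge on N7 and a formal minus charge on N3. Two drawn bonds break and one forms. C9-N7 breaks, which frees the two nitrogens from the carbon skeleton. C2-C1 breaks and C2-C9 forms, so C2, carrying its ether oxygen, passes from C1 to C9. C1-C9, single in the reactant, rises to a double bond. In the ketene `CC(C)O[CH2:2][CH:9]=[C:1]=O`, C1 has just two neighbours, C9 and its oxygen, and is doubly bonded to each. The other product, `[N:7]#[N:3]`, is dinitrogen, where N7-N3 is a triple bond and neither atom has a formal charge.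

The zero of every barrier is the reactant at its lowest located minimum; every structure stays as optimised in the gas phase; a solvent model changes the energy alone; barriers are told in electronic energy, at B3LYP-D3(BJ)/def2-SVP. For this step the calculation gives a barrier of 44.6 kcal/mol in a conductor-like polarizable continuum model of acetonitrile and of 44.9 kcal/mol in the SMD (solvation model based on density) continuum model of acetonitrile: the change of model shifts the barrier by +0.3 kcal/mol. In the class as counted, 110 steps, the shift of the barrier has +0.6 kcal/mol as its median and +0.3 kcal/mol to +0.8 kcal/mol as the span of eight in ten; this step belongs to those counted and lies at the lower edge of that span. When a further step of the class is taken up, its barrier in the conductor-like model of acetonitrile plus 0.6 kcal/mol stands for the one in the SMD model of acetonitrile, in most cases within 0.3 kcal/mol, the span's greatest distance from the median; the margin speaks of the shift alone and leaves open whether either model is right. Worked through for this step, 44.6 kcal/mol plus 0.6 kcal/mol equals 45.2 kcal/mol, while the SMD model of acetonitrile gives 44.9 kcal/mol; the gap, 0.3 kcal/mol, lies inside the margin; with nothing added the gap would be the same, 0.3 kcal/mol.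

How often such an estimate holds was counted on some computed cases of the class; for further cases it may hold less often.

On the same geometries the more reliable ωB97M-V/def2-TZVP puts this step's gas-phase barrier 7.5 kcal/mol lower than B3LYP-D3(BJ)/def2-SVP does.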